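The bonds to be made and broken can be read off `CO[B:5](OC)[CH2:2][C:3]#[C:8]C.FC(F)[CH:1]=[O:4]>>CO[B:5](OC)[O:4][C@H:1](C(F)F)[C:8](C)=[C:3]=[CH2:2]`: C8-C1 and B5-O4 form, and C2-B5 breaks.

As drawn, from left to right, this step is a propargylboration of an aldehyde, in which the far end of the triple bond takes the carbonyl carbon over a ring of six.

What else do the drawn structures demand? In `C[C:8]#[C:3][CH2:2][B:5](OC)OC` the boron atom B5 carries two methoxy groups and the methylene carbon C2, and C3 and C8 share the triple bond, with a methyl group on C8. In `[O:4]=[CH:1]C(F)F` the carbonyl carbon C1 carries a hydrogen and a difluoromethyl group. C3-C2 rises to a double bond. O4-C1 drops to a single bond. C8-C3 is drawn triple on the left and double on the right, which leaves C2, C3 and C8 as an allene. C1 keeps its hydrogen and its difluoromethyl group and is drawn as a stereocentre on the right.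

Which atoms take part in the ring? The changing bonds run from C1 through O4, B5, C2, C3 and C8 and back to C1. The reacting atoms form a ring of six at the transition state.

How high is the saddle point of this ring, and which number is meant by its barrier? One saddle point can be quoted by several numbers, all of them correct, and so the convention comes ahead of the value. Throughout, energies are given in electronic energy at ωB97M-V/def2-TZVP//B3LYP-D3(BJ)/def2-SVP in the gas phase and a barrier is counted from the complex of the two partners, unless something else is named. The step then meets a barrier that comes to 13.1 kcal/mol in electronic energy above the complex of the two partners at ωB97M-V/def2-TZVP//B3LYP-D3(BJ)/def2-SVP in the gas phase.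

What happens to that number when the structures stay as they are and the energy is worked out by other methods? With the saddle point and the minima on both sides kept as optimised at B3LYP-D3(BJ)/def2-SVP, the barrier in electronic energy above the complex of the two partners in the gas phase comes to 10.0 kcal/mol at B3LYP-D3(BJ)/def2-SVP, 9.6 kcal/mol at B3LYP-D3(BJ)/6-31G(d), 9.6 kcal/mol at M06-2X/6-31G(d), 12.4 kcal/mol at M06-2X/def2-TZVP and 13.1 kcal/mol at ωB97M-V/def2-TZVP.

How does each of these stand against the value from the method of the geometry itself? Taking them in turn, going from B3LYP-D3(BJ)/def2-SVP to B3LYP-D3(BJ)/6-31G(d)//B3LYP-D3(BJ)/def2-SVP, in electronic energy in the gas phase, moves the barrier, counted from the complex of the two partners, by 0.4 kcal/mol: the two values count as about the same. Next, going from B3LYP-D3(BJ)/def2-SVP to M06-2X/6-31G(d)//B3LYP-D3(BJ)/def2-SVP, in electronic energy in the gas phase, moves the barrier, counted from the complex of the two partners, by 0.4 kcal/mol: the two values count as about the same. Then, going from B3LYP-D3(BJ)/def2-SVP to M06-2X/def2-TZVP//B3LYP-D3(BJ)/def2-SVP, in electronic energy in the gas phase, raises the barrier, counted from the complex of the two partners, by 2.4 kcal/mol.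

What does a surrounding continuum do to the count? The barrier, counted from the complex of the two partners, moves by 0.0 kcal/mol on the way from the gas phase into a conductor-like polarizable continuum model of acetonitrile, at B3LYP-D3(BJ)/def2-SVP, in electronic energy: the two values count as about the same. Alongside it, the barrier, counted from the complex of the two partners, moves by 0.5 kcal/mol on the way from the gas phase into the SMD (solvation model based on density) continuum model of acetonitrile, at B3LYP-D3(BJ)/def2-SVP, in electronic energy: the two values count as about the same. Turning to the other solvent, the barrier, counted from the complex of the two partners, moves by 0.0 kcal/mol on the way from the gas phase into a conductor-like polarizable continuum model of toluene, at B3LYP-D3(BJ)/def2-SVP, in electronic energy: the two values count as about the same. Alongside that, the barrier, counted from the complex of the two partners, moves by 0.4 kcal/mol on the way from the gas phase into the SMD (solvation model based on density) continuum model of toluene, at B3LYP-D3(BJ)/def2-SVP, in electronic energy: the two values count as about the same.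

Where does the step lead? It ends in `[CH2:2]=[C:3]=[C:8](C)[C@H:1]([O:4][B:5](OC)OC)C(F)F`, where B5 is bound to O4 and the two methoxy oxygens, and C8 is bound to C1. The path has a reaction energy of -38.6 kcal/mol in electronic energy between the minima at the two ends of the path at ωB97M-V/def2-TZVP//B3LYP-D3(BJ)/def2-SVP in the gas phase. It also has a reaction energy of -39.9 kcal/mol in electronic energy between the minima at the two ends of the path at B3LYP-D3(BJ)/def2-SVP in the gas phase.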